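Student: How close can one come to the barrier and the saddle-point geometry of this rearrangement by looking at the structures alone?

Let us take one such attempt and set it beside the calculation. The forecaster could see the two drawn structures, the list of bonds that change, and the method that was to be used. It could see nothing of the energies, the distances or the bond orders.

The reactant is `C[O:1][NH:5][C:7](C)(C)[NH2:4]` and the product is `C[O:1][C:7](C)(C)[NH:5][NH2:4]`. In the reactant, C7 carries two methyl groups, the amino nitrogen N4 and the nitrogen N5, and N5 is bonded to the methoxy oxygen O1. Between the two pictures C7-N4 breaks and N5-O1 breaks, while N5-N4 forms and C7-O1 forms. The four reacting atoms make a ring of four at the transition state.

Now the reasoning. The forecaster argued that a cyclic exchange of single bonds with no pi system to spread the electrons should be costly. It thought that C7 could tolerate some positive charge when its bond to N4 loosens. It reasoned that the nitrogen-oxygen bond should stretch easily, and that the lone pair of N4 could begin to bond to N5. The forecaster judged that the poor angles of approach would nevertheless keep the barrier up. On the look of the saddle point, the forecaster reasoned that an energy change near balance and an exchange of symmetric appearance should give a central transition state. It expected both breaking bonds to be stretched beyond their normal lengths, and it expected the carbon-nitrogen bond to be the more stretched of the two.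

Next, what the calculation holds, geometry first. The saddle point shows N5-N4 at 1.63 Å and C7-O1 at 2.28 Å and C7-N4 at 1.70 Å and N5-O1 at 2.25 Å at the transition state. A word on definitions: the bond orders are of Wiberg's kind, in the IAO basis and the charges are IAO charges, at B3LYP-D3(BJ)/def2-SVP on the data set's geometries. For the two breaking bonds, the bond order of C7-N4 at the transition state, 0.60, is larger than that of N5-O1, 0.17. For the two forming bonds, the bond order of C7-O1 at the transition state, 0.14, is smaller than that of N5-N4, 0.76. On how far each breaking bond has come: N5-O1 stands at 88% of its change in bond order at the transition state, and C7-N4 stands at 41% of its change in bond order. For the set of four, the four forming and breaking bonds have made 54% of their change in bond order on average.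

Now we need energies, and a convention for them: energies are given in electronic energy at B3LYP-D3/TZVP in the gas phase, unless something else is named, and a barrier is counted from the reactant as the data set optimised it on its own. Bond orders and charges are ours, at B3LYP-D3(BJ)/def2-SVP on the geometries of the RGD1 data set; the energies are that set's own, at B3LYP-D3/TZVP; the set assigned the saddle point to this reaction with a trained classifier, and it reports no path followed from it at a DFT level. The calculation gives a 71.3 kcal/mol barrier in electronic energy at B3LYP-D3/TZVP in the gas phase (above the reactant as the data set optimised it on its own). Between reactant and product it gives a reaction energy in electronic energy at B3LYP-D3/TZVP in the gas phase (between the molecules of the two sides, each as the data set optimised it on its own) that comes to -11.7 kcal/mol. At this level the reaction runs further downhill than the near balance that the forecaster expected. For the back reaction the calculation gives a reverse barrier in electronic energy at B3LYP-D3/TZVP in the gas phase (above the product as the data set optimised it on its own) that comes to 83.0 kcal/mol.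

That leaves the comparison, item by item. On the height of the barrier: the blind forecast of 42.0 kcal/mol for the barrier in electronic energy at B3LYP-D3/TZVP in the gas phase (above the reactant as the data set optimised it on its own) lies 29.3 kcal/mol under the calculated value. On the carbon-nitrogen bond that breaks: the blind forecast of 2.05 Å for C7-N4 at the transition state is 0.35 Å longer than the calculated value. On the nitrogen-oxygen bond: the forecast of 1.95 Å for N5-O1 is 0.30 Å shorter than the calculated value. On the position of the saddle point: the blind forecast that the transition state would be central holds: the saddle point is central.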